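`CCC(CC)[S@@H+:3][SiH2-:9]>>CCC(CC)[S:3][SiH3:9]`

`COCC(COC)[S@@H+:3][SiH2-:9]>>COCC(COC)[S:3][SiH3:9]`

The two reactions drawn here belong to one class: read from left to right, each is a shift of a hydrogen from sulfur to silicon in the Lewis adduct of a silylene with a single thiol molecule, the second half of the insertion into the S-H bond, computed in the gas phase.

The single change between the two structures is one group: the two ethyl groups of the ethyl member are two methoxymethyl groups in the methoxymethyl member, each with an oxygen atom between its methylene and its methyl end. Both groups stand on the one carbon bonded to S3. That carbon is next to a reacting atom and has no drawn bond change of its own; the groups lie one bond beyond it. Each reactant is an adduct in which S3 carries a formal positive charge and bears that carbon, H3 and Si9, while Si9 carries a formal negative charge and two other hydrogens. In both members the Si9-H3 bond forms and the S3-H3 bond breaks, and S3 and Si9 are joined by a single bond as drawn on each side. Each product is a neutral molecule in which S3 bears the same carbon and a silyl group, with H3 as one of the three hydrogens on Si9.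

Two barriers that lie 1.0 kcal/mol or less apart count as too close to call; either member's barrier starts from the reactant at its lowest located minimum; the barriers are given in electronic energy, all of them at B3LYP-D3(BJ)/def2-SVP; no structure is optimised anew in the solvent model: the geometries are the gas-phase ones.

For the ethyl member the barrier in the gas phase is 16.3 kcal/mol, for the methoxymethyl member it is 17.8 kcal/mol, a gap of 1.5 kcal/mol with the ethyl member as the lower.

In a conductor-like polarizable continuum model of acetonitrile the barrier is 20.6 kcal/mol for the ethyl member and 20.1 kcal/mol for the methoxymethyl member: 0.5 kcal/mol apart, and so too close to call.

Going from the gas phase to the conductor-like model of acetonitrile, the barrier of the ethyl member moves by +4.3 kcal/mol, that of the methoxymethyl member by +2.3 kcal/mol; with its sign, as the methoxymethyl member's barrier less the ethyl member's, the gap reads +1.5 kcal/mol and then -0.5 kcal/mol: a move of 2.0 kcal/mol.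

Among 123 counted pairs that 117 reactions of the class form, a gap moves by 0.5 kcal/mol in the median where a barrier moves by 4.0 kcal/mol (sizes alone), and by 0.9 kcal/mol or less in eight pairs of ten; of the 50 pairs whose gap is called in the gas phase, the order in the conductor-like model of acetonitrile is the same in 31, the reverse in none and too close to call in 19; the class's count takes in this pair too.

When a further pair of the class is taken up, the estimate of the gap in the conductor-like model of acetonitrile is the gap in the gas phase, to within 0.9 kcal/mol in eight cases of ten; the barriers themselves move at least twice as far: 4.0 kcal/mol in the median against 0.5 kcal/mol; how true the continuum model is lies outside these numbers.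

This pair's gap moves by 2.0 kcal/mol, beyond the allowance of 0.9 kcal/mol; the order of the two is called in the gas phase and too close to call in the conductor-like model of acetonitrile.

How often such an estimate holds was counted on some computed cases of the class; for further cases it may hold less often.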